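The bonds to make and to break can be read off the step as drawn, `C/[CH:4]=[CH:5]\[CH2:7][O:8]/[CH:6]=[CH:1]/Oc1ccccc1>>C[C@@H:4]([CH:5]=[CH2:7])[C@@H:1](Oc1ccccc1)[CH:6]=[O:8]`: C1-C4 forms and O8-C7 breaks. O8 is the oxygen that links the two halves of the reactant. One of its bonds goes to C7, a methylene carbon joined to C5, and C5 is double-bonded to C4, which bears the methyl group. Its other bond goes to C6, which is double-bonded to C1, and C1 bears the phenoxy group.

Which other bonds have to change for the drawn product to appear? C6-O8 rises to a double bond, and this gives the aldehyde group of the product. C7-C5 rises to a double bond, and this gives a terminal vinyl group. C1-C6 drops to a single bond, and so does C5-C4. The new bond C1-C4 joins the carbon with the phenoxy group to the carbon with the methyl group. As drawn, from left to right, this step is a Claisen-type [3,3]-sigmatropic rearrangement of an allyl vinyl or allyl aryl ether, sulfide or amine.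

What shape do the reacting atoms take at the saddle point? There, C1, C6, O8, C7, C5 and C4 form a ring of six atoms, and the calculation finds this ring in a boat. The saddle point and the minima on both sides were optimised at B3LYP-D3(BJ)/def2-SVP. Every other level named below is a single point on those geometries.

How high is the barrier where the geometries were found? The level is B3LYP-D3(BJ)/def2-SVP in the gas phase, the energies are given in electronic energy and a barrier is counted from the reactant at its lowest located minimum, unless something else is named. The reactant has to pass a barrier that comes to 27.9 kcal/mol in electronic energy above the reactant at its lowest located minimum at B3LYP-D3(BJ)/def2-SVP in the gas phase. The whole step carries a -17.0 kcal/mol reaction energy in electronic energy between the reactant and the product, each at its lowest located minimum at B3LYP-D3(BJ)/def2-SVP in the gas phase.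

What does a single point make of the step with B3LYP/6-31G(d)? It yields a barrier that comes to 32.1 kcal/mol in electronic energy above the reactant at its lowest located minimum at B3LYP/6-31G(d)//B3LYP-D3(BJ)/def2-SVP in the gas phase. For the whole step, the same single point yields a -13.7 kcal/mol reaction energy in electronic energy between the reactant and the product, each at its lowest located minimum at B3LYP/6-31G(d)//B3LYP-D3(BJ)/def2-SVP in the gas phase. Set against B3LYP-D3(BJ)/def2-SVP, B3LYP/6-31G(d)//B3LYP-D3(BJ)/def2-SVP raises the barrier, counted from the reactant at its lowest located minimum, by 4.2 kcal/mol; both barriers are in electronic energy in the gas phase.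

Another functional comes next, on the basis set of the previous single point: what does M06-2X/6-31G(d) give? The computed result is a barrier that comes to 37.8 kcal/mol in electronic energy above the reactant at its lowest located minimum at M06-2X/6-31G(d)//B3LYP-D3(BJ)/def2-SVP in the gas phase. The step as a whole comes out with a -17.5 kcal/mol reaction energy in electronic energy between the reactant and the product, each at its lowest located minimum at M06-2X/6-31G(d)//B3LYP-D3(BJ)/def2-SVP in the gas phase. Set against B3LYP-D3(BJ)/def2-SVP, M06-2X/6-31G(d)//B3LYP-D3(BJ)/def2-SVP raises the barrier, counted from the reactant at its lowest located minimum, by 9.9 kcal/mol; both barriers are in electronic energy in the gas phase.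

One level remains, and both its functional and its basis set differ from those of the previous single point: what does ωB97X-D/6-311+G(d,p) give? Here the reactant faces a barrier that comes to 34.5 kcal/mol in electronic energy above the reactant at its lowest located minimum at ωB97X-D/6-311+G(d,p)//B3LYP-D3(BJ)/def2-SVP in the gas phase. For the whole step, this single point yields a -20.2 kcal/mol reaction energy in electronic energy between the reactant and the product, each at its lowest located minimum at ωB97X-D/6-311+G(d,p)//B3LYP-D3(BJ)/def2-SVP in the gas phase. Set against B3LYP-D3(BJ)/def2-SVP, ωB97X-D/6-311+G(d,p)//B3LYP-D3(BJ)/def2-SVP raises the barrier, counted from the reactant at its lowest located minimum, by 6.6 kcal/mol; both barriers are in electronic energy in the gas phase.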